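`C/[C:11]([CH:1]=[CH2:2])=[CH:8]/[CH:10]=[CH:4]\[CH3:7]>>C[C:11](=[CH:1]/[CH3:2])/[CH:8]=[CH:10]\[CH:4]=[CH2:7]`

`CCOC(=O)/[C:11]([CH:1]=[CH2:2])=[CH:8]/[CH:10]=[CH:4]\[CH3:7]>>CCOC(=O)[C:11](=[CH:1]/[CH3:2])/[CH:8]=[CH:10]\[CH:4]=[CH2:7]`

The two reactions drawn here belong to one class: read from left to right, each is a [1,7]-sigmatropic hydrogen shift.

What stays the same in the methyl member and the ethoxycarbonyl member is the chain of seven carbons that carries the reaction, running C2, C1, C11, C8, C10, C4, C7. Each reactant is an open-chain triene with a terminal methylene at C2, while C7 closes the chain as a carbon with three hydrogens, H7 among them. In the same step, H7-C7 breaks and H7-C2 forms. Along the chain, C1-C2 drops to a single bond, C11-C1 rises to a double bond, C8-C11 drops to a single bond, C10-C8 rises to a double bond, C4-C10 drops to a single bond and C7-C4 rises to a double bond. Each product is again an open-chain triene, now with a terminal methylene at C7 and three hydrogens on C2. One group differs: C11 bears a methyl group in the methyl member and an ethoxycarbonyl group in the ethoxycarbonyl member. C11 forms and breaks no bond to H7; it lies two bonds from C2 and four from C7, and the group stays on it in the product.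

Every barrier below is an electronic energy in the gas phase; at 1.0 kcal/mol or less a gap counts as too close to call; both members' barriers are counted from the reactant at its lowest located minimum; each structure is the one optimised at B3LYP-D3(BJ)/def2-SVP, whatever the level of its energy.

For the methyl member the barrier at B3LYP-D3(BJ)/def2-SVP is 24.3 kcal/mol, for the ethoxycarbonyl member it is 20.7 kcal/mol; the ethoxycarbonyl member's is the lower by 3.6 kcal/mol.

At B3LYP-D3(BJ)/def2-TZVP one finds a barrier of 26.2 kcal/mol for the methyl member and of 22.3 kcal/mol for the ethoxycarbonyl member; between the two lies a gap of 3.9 kcal/mol, the ethoxycarbonyl member being the lower.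

From B3LYP-D3(BJ)/def2-SVP to B3LYP-D3(BJ)/def2-TZVP the methyl member's barrier moves by +1.9 kcal/mol and the ethoxycarbonyl member's by +1.6 kcal/mol; taken as the ethoxycarbonyl member's barrier less the methyl member's, the gap is -3.6 kcal/mol at B3LYP-D3(BJ)/def2-SVP and -3.9 kcal/mol at B3LYP-D3(BJ)/def2-TZVP, a move of 0.3 kcal/mol.

With 164 pairs of 66 reactions of this class counted, by size, the median move is 2.1 kcal/mol for a barrier and 0.2 kcal/mol for a gap, and eight gaps of ten move by 0.4 kcal/mol or less; of the 102 pairs whose gap is called at B3LYP-D3(BJ)/def2-SVP, the order at B3LYP-D3(BJ)/def2-TZVP is the same in 89, the reverse in none and too close to call in 13; this pair is among those counted.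

Where a further pair of the class comes in, take the gap at B3LYP-D3(BJ)/def2-SVP as the estimate of the gap at B3LYP-D3(BJ)/def2-TZVP, usually to within 0.4 kcal/mol; the barriers themselves move at least twice as far: 2.1 kcal/mol in the median against 0.2 kcal/mol; the 0.4 kcal/mol comes from the spread of the gaps' moves and says nothing of the error of either level.

This pair's gap moves by 0.3 kcal/mol, within the allowance of 0.4 kcal/mol; the order of the two holds, with the ethoxycarbonyl member the lower at B3LYP-D3(BJ)/def2-SVP as at B3LYP-D3(BJ)/def2-TZVP.

How often such an estimate holds was counted on some computed cases of the class; for further cases it may hold less often.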